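What does this molecule do in this step, and how high is its barrier?

Look at the groups on the reacting atoms in the reaction as drawn, `CNC[CH:5](C)[CH:8](O)[OH:7]>>[H]/[O+]=[C-:8]/[OH:7].CNC[CH2:5]C`: C8 carries two hydroxyl groups, O7 being the oxygen of one of them, along with the hydrogen H8, and its neighbour C5 carries a methyl group, one hydrogen and a methylene that leads to the methylamino group. The steps classed with this one are steps that start from one molecule, taken from two public data sets and computed anew; they share one pattern of bonds with it: a carbon-hydrogen bond forms, a carbon-carbon bond breaks, a carbon-hydrogen bond breaks and a carbon-oxygen single bond becomes a double bond. The class takes in which changing bonds share an atom and leaves out all else in a structure; in size the members go up to 10 non-hydrogen atoms.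

The reactant is a geminal diol at one end of a chain with a secondary amine at the other. C5-H8 forms, C8-H8 breaks and C8-C5 breaks in the same step, and one molecule becomes two. At the saddle point C5, C8 and H8 form a three-membered ring, and O7 lies outside it. One product is `C[CH2:5]CNC`, with a propyl group and a methyl group on nitrogen; C5 is now a methylene bearing the former H8. The other product is `[H]/[O+]=[C-:8]/[OH:7]`, in which C8 bears the two oxygens alone and carries a formal negative charge. The oxygen without a label is drawn with a double bond to C8 and a formal positive charge, and O7 is drawn with a single bond to C8.

The two barriers told here count from the minimum at the reactant end of the path; in this class one molecule passes through the saddle point; all at B3LYP-D3(BJ)/def2-SVP, geometries and harmonic frequencies too, as an ideal gas at 298.15 K and 1 atm. To reach a free energy of activation the electronic barrier is corrected for zero-point energy, for thermal enthalpy and, through minus the temperature times its change, for entropy. This step has an electronic barrier of 74.0 kcal/mol; in free energy it stands at 69.5 kcal/mol: a correction of -4.5 kcal/mol. Taken alone the entropy term amounts to -0.2 kcal/mol; with one molecule, translation is kept and rotation nearly so, and what changes is vibration. 199 steps counted for the class: a median correction of -4.2 kcal/mol, four in five between -6.1 kcal/mol and -3.2 kcal/mol; this step's correction lies inside that range. To estimate a further step of this class, take 4.2 kcal/mol off its electronic barrier and expect to be within 1.9 kcal/mol, as for at least four in five counted steps. Checked on this step itself: 69.8 kcal/mol from the rule, 69.5 kcal/mol from the calculation, a distance of 0.3 kcal/mol, inside the margin. With the geometries unchanged, a better level, ωB97M-V/def2-TZVP, gives this step an electronic barrier of 83.0 kcal/mol.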